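What does the transition state of the step `CCC(C)(C)[C:6]#[CH:7].C[B:5](C)[Cl:8]>>CCC(C)(C)/[C:6](=[CH:7]/[B:5](C)C)[Cl:8]` look like, bond by bond, and how high does it lie?

As drawn, from left to right, this step is a haloboration of an alkyne, boron and the halogen adding to one side over four centres. Partner A is `[CH:7]#[C:6]C(C)(C)CC`, which bears C6 and C7, and partner B is `C[B:5](C)[Cl:8]`, which bears B5 and Cl8.

The answer starts from the drawing. In partner A the triple bond joins C6 and C7. C7 is the terminal carbon and carries a hydrogen, while C6 carries a quaternary carbon bearing two methyl groups and an ethyl group. In partner B, B5 carries two methyl groups and Cl8. In the product, C7 carries B5 and its hydrogen, C6 carries Cl8 and the quaternary carbon, and C7-C6 is drawn as a double bond. Two bonds form, C7-B5 and C6-Cl8, and one breaks, B5-Cl8.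

The charges are IAO charges and the bond orders are of Wiberg's kind, in the IAO basis, at B3LYP-D3(BJ)/def2-SVP. Three questions remain open. Which partner gives electrons? How far has each bond come at the saddle point? What does the passage cost, and where does the step end?

Take the electrons. The frontier orbitals offer two pairings, and the gap from the HOMO of partner B to the LUMO of partner A at B3LYP-D3(BJ)/def2-SVP, 9.2 eV, is larger than the gap from the HOMO of partner A to the LUMO of partner B at B3LYP-D3(BJ)/def2-SVP, 6.6 eV. In the calculation, partner A has given up 0.36 e of charge at the transition state, and partner B has taken up 0.36 e of charge at the transition state. The optimised structures have C6 with a charge of -0.01 e at the reactant end of the path and C6 with a charge of 0.21 e at the transition state. For the chlorine atom the same two points of the path give Cl8 with a charge of -0.12 e at the reactant end of the path and Cl8 with a charge of -0.28 e at the transition state.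

Now the geometry. The saddle point has 1.70 Å for C7-B5 and 2.55 Å for C6-Cl8 and 2.02 Å for B5-Cl8. The bond that breaks starts from B5-Cl8 at 1.79 Å at the reactant end of the path. The two new bonds end at C7-B5 at 1.56 Å at the product end of the path and C6-Cl8 at 1.78 Å.

How far has each bond come? C7-B5 has covered 66% of the way to its product bond order at the transition state, while C6-Cl8 has covered 18% of the way to its product bond order. For the bond that breaks, B5-Cl8 has covered 38% of the way to its product bond order. Along the path C6-Cl8 lags behind C7-B5. Where does this point lie between the two ends? The three forming and breaking bonds have made 41% of their change in bond order on average at the transition state, and the saddle point is central. Does anything stand between the two ends of the path? The path runs in one stage.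

Only the energy is left. Unless the sentence names something else, read every energy as electronic energy at ωB97M-V/def2-TZVP on geometries from B3LYP-D3(BJ)/def2-SVP in the gas phase and every barrier as measured from the complex of the two partners. The calculation puts the climb to the saddle point at a barrier of 16.9 kcal/mol at ωB97M-V/def2-TZVP//B3LYP-D3(BJ)/def2-SVP in the gas phase, in electronic energy, above the complex of the two partners. The step ends with a reaction energy of -7.0 kcal/mol at ωB97M-V/def2-TZVP//B3LYP-D3(BJ)/def2-SVP in the gas phase, in electronic energy, between the minima at the two ends of the path.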